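In `c1ccc([C@@:1]23[C@H]4C[C@H]4[C@@H:5]([CH:3]=[N:6]2)[N:4]=[N:9]3)cc1>>c1ccc([C:1]2=[N:6][CH:3]=[CH:5][C@@H]3C[C@@H]32)cc1.[N:4]#[N:9]` the bonds to be broken and remade lie among the labelled atoms C1, C3, C5, N4, N6 and N9. As drawn, from left to right, this step is a retro-Diels-Alder loss of dinitrogen from the bicyclic adduct of an azine and an alkene. The reactant `[CH:3]1=[N:6][C@:1]2(c3ccccc3)[N:9]=[N:4][C@H:5]1[C@@H]1C[C@@H]12` is a cage with two bridgehead carbons, C1 and C5, joined by three bridges: N9 and N4 with a double bond between them, N6 and C3 with a double bond between them, and the two methine carbons of a cyclopropane ring. Three six-membered rings share these bridgeheads. C1 carries a phenyl group, N9, N6 and one cyclopropane carbon and has no hydrogen. C5 carries a hydrogen, N4, C3 and the other cyclopropane carbon, and C3 carries one hydrogen. Two bonds break, C1-N9 and N4-C5, and N9-N4 becomes the triple bond of dinitrogen `N#N`. No new bond joins atoms that were apart in the reactant. In the ring that stays behind, C3-N6 drops to a single bond, C1-N6 rises to a double bond and C5-C3 rises to a double bond. In the product `[CH:3]1=[CH:5][C@@H]2C[C@@H]2[C:1](c2ccccc2)=[N:6]1`, C1 now bears the phenyl group, N6 and a cyclopropane carbon, and C5 bears its hydrogen, C3 and the other cyclopropane carbon. Barriers from the reactant at its lowest located minimum, in electronic energy, in the gas phase, on geometries optimised at B3LYP-D3(BJ)/def2-SVP. This step's barrier reads 1.4 kcal/mol at B3LYP-D3(BJ)/def2-SVP and 3.7 kcal/mol at ωB97M-V/def2-TZVP, a move by +2.3 kcal/mol. Eight of ten of the 376 steps of its class computed alike show a move between +2.8 kcal/mol and +3.8 kcal/mol, with a median of +3.3 kcal/mol: this step lies under the lower end of that span. What carries over to a next step computed alike is the barrier at B3LYP-D3(BJ)/def2-SVP plus the class's median, with an allowance of 0.5 kcal/mol, as an estimate of the barrier at ωB97M-V/def2-TZVP: in the class itself that held for eight of ten or more of the steps. With nothing added this step's barriers at B3LYP-D3(BJ)/def2-SVP and at ωB97M-V/def2-TZVP lie 2.3 kcal/mol apart; the class's median added gives a sum of 4.7 kcal/mol, 1.0 kcal/mol away: outside the allowance. This step is itself among the 376 steps counted.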